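The bonds to be made and broken in `c1cc([C:6]#[N+:5][CH-:7][C:3](C2CC2)=[O:1])ccn1>>c1cc(-[c:6]2[o:1][c:3](C3CC3)[cH:7][n:5]2)ccn1` can be named from the drawing: C6-O1 forms, and no bond breaks. The step drawn here, read from left to right, is a ring closure of a C-acyl nitrile ylide to an oxazole. On the left, C6 carries the pyridine ring and is triple-bonded to N5, which bears a formal positive charge. N5 is joined to C7, a carbon with one hydrogen and a formal negative charge, and C7 is joined to C3, which holds the cyclopropyl group and is double-bonded to O1. The chain C6, N5, C7, C3, O1 has its two ends joined by the new bond, so a five-membered ring closes. In the product C3-O1 drops to a single bond, C7-C3 gains double-bond character, and C6-N5 is drawn as a double bond of the ring. The pyridine ring and the cyclopropyl ring stay as drawn on both sides.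

The saddle point and the minima on both sides were optimised at B3LYP-D3(BJ)/def2-SVP, and each other level below is a single point on those structures. Two matters stay open. How high is the barrier to closing C6-O1, and how far does that number differ from level to level? How much energy lies between the two minima at each level? The setting, unless another is named: electronic energy, B3LYP-D3(BJ)/def2-SVP, the gas phase, with a barrier measured from the reactant at its lowest located minimum.

The shifts come before the barriers themselves, one level at a time. Begin with one functional at two basis sets. Going from B3LYP-D3(BJ)/def2-SVP to M06-2X/6-311+G(d,p)//B3LYP-D3(BJ)/def2-SVP, in electronic energy in the gas phase, moves the barrier, counted from the reactant at its lowest located minimum, by 0.9 kcal/mol: the two values count as about the same. With the same functional on the second basis set, going from B3LYP-D3(BJ)/def2-SVP to M06-2X/def2-TZVP//B3LYP-D3(BJ)/def2-SVP, in electronic energy in the gas phase, raises the barrier, counted from the reactant at its lowest located minimum, by 1.2 kcal/mol. Another functional comes next. Going from B3LYP-D3(BJ)/def2-SVP to PBE0-D3(BJ)/def2-TZVP//B3LYP-D3(BJ)/def2-SVP, in electronic energy in the gas phase, moves the barrier, counted from the reactant at its lowest located minimum, by 0.3 kcal/mol: the two values count as about the same. The last functional also appears with two basis sets. Going from B3LYP-D3(BJ)/def2-SVP to ωB97X-D/def2-SVP//B3LYP-D3(BJ)/def2-SVP, in electronic energy in the gas phase, moves the barrier, counted from the reactant at its lowest located minimum, by 0.2 kcal/mol: the two values count as about the same. On its second basis set, going from B3LYP-D3(BJ)/def2-SVP to ωB97X-D/def2-TZVP//B3LYP-D3(BJ)/def2-SVP, in electronic energy in the gas phase, moves the barrier, counted from the reactant at its lowest located minimum, by 0.4 kcal/mol: the two values count as about the same.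

The barriers themselves stand in the same order of levels, headed by the level of the geometry. Keeping the structures of the saddle point and of the minima on both sides as B3LYP-D3(BJ)/def2-SVP gave them, the barrier in electronic energy above the reactant at its lowest located minimum in the gas phase is 1.1 kcal/mol at B3LYP-D3(BJ)/def2-SVP, 2.0 kcal/mol at M06-2X/6-311+G(d,p), 2.3 kcal/mol at M06-2X/def2-TZVP, 1.4 kcal/mol at PBE0-D3(BJ)/def2-TZVP, 1.3 kcal/mol at ωB97X-D/def2-SVP and 1.5 kcal/mol at ωB97X-D/def2-TZVP.

Now the energy between the ylide and the oxazole, level by level. The closure of the ring has a reaction energy of -38.9 kcal/mol between the reactant and the product, each at its lowest located minimum, in electronic energy at B3LYP-D3(BJ)/def2-SVP in the gas phase. The first single point gives a reaction energy of -44.7 kcal/mol between the reactant and the product, each at its lowest located minimum, in electronic energy at M06-2X/6-311+G(d,p)//B3LYP-D3(BJ)/def2-SVP in the gas phase. The second gives a reaction energy of -44.5 kcal/mol between the reactant and the product, each at its lowest located minimum, in electronic energy at M06-2X/def2-TZVP//B3LYP-D3(BJ)/def2-SVP in the gas phase. The third gives a reaction energy of -43.7 kcal/mol between the reactant and the product, each at its lowest located minimum, in electronic energy at PBE0-D3(BJ)/def2-TZVP//B3LYP-D3(BJ)/def2-SVP in the gas phase. The fourth gives a reaction energy of -46.5 kcal/mol between the reactant and the product, each at its lowest located minimum, in electronic energy at ωB97X-D/def2-SVP//B3LYP-D3(BJ)/def2-SVP in the gas phase. The fifth gives a reaction energy of -44.7 kcal/mol between the reactant and the product, each at its lowest located minimum, in electronic energy at ωB97X-D/def2-TZVP//B3LYP-D3(BJ)/def2-SVP in the gas phase.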